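`CO[C:9]1=[C:6](c2ccccn2)[CH2:5][N:4]=[N:1][CH2:2]1>>CO[C:9]([C:6](c1ccccn1)=[CH2:5])=[CH2:2].[N:4]#[N:1]`

`COC(OC)[C:6]1=[C:9](OC)[CH2:2][N:1]=[N:4][CH2:5]1>>COC(OC)[C:6]([C:9](OC)=[CH2:2])=[CH2:5].[N:4]#[N:1]`

Taken from left to right as drawn, the one reaction is a retro-Diels-Alder loss of dinitrogen from a 3,6-dihydropyridazine to a diene and so is the other.

Same in both: the 2-pyridyl member and the dimethoxymethyl member each start from one six-membered ring with two nitrogen atoms side by side, and each end as two separate molecules, an open-chain diene and dinitrogen. The labels match across the pair, so one account of the bonds covers both. Gone on the right-hand side: C5-N4 and C2-N1. That leaves the two nitrogens as one molecule and C2, C9, C6 and C5 as a four-carbon chain with methylene ends at C2 and C5. N1-N4 is a double bond on the left-hand side and a triple bond on the right-hand side. C5-C6 rises to a double bond, C9-C2 rises to a double bond, and C6-C9 drops to a single bond. The one group that changes is the one on C6. In the 2-pyridyl member it is a pyridine ring joined through the ring carbon beside its nitrogen. In the dimethoxymethyl member it is a carbon bearing two methoxy groups and a hydrogen. On both sides of each reaction it sits directly on C6, an atom whose bonds change, and it is one atom removed from C5 and C9.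

In the solvent model no structure is relaxed again: reactants and products stand as optimised in the gas phase; lower means more negative or less positive, and a lower member is named only where the two differ by more than 1.0 kcal/mol; right-hand side less left-hand side, taken between the separate, relaxed molecules of the two sides: that is either member's reaction energy; the four reaction energies are electronic energies, computed at B3LYP-D3(BJ)/def2-SVP.

The 2-pyridyl member's reaction energy in the gas phase amounts to -30.1 kcal/mol, the dimethoxymethyl member's to -33.0 kcal/mol; the two differ by 2.9 kcal/mol, with the dimethoxymethyl member the lower.

In a conductor-like polarizable continuum model of acetonitrile the 2-pyridyl member shows a reaction energy of -26.6 kcal/mol, the dimethoxymethyl member one of -29.0 kcal/mol; the two differ by 2.4 kcal/mol, with the dimethoxymethyl member the lower.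

The dimethoxymethyl member's reaction energy less the 2-pyridyl member's equals the energy of an exchange on paper, in which the dimethoxymethyl member's reaction runs forwards and the 2-pyridyl member's backwards.

The 2-pyridyl member's reaction energy shifts by +3.5 kcal/mol between the gas phase and the conductor-like model of acetonitrile; the dimethoxymethyl member's shifts by +4.0 kcal/mol; the difference was -2.9 kcal/mol and becomes -2.4 kcal/mol: a change of 0.5 kcal/mol.

Within the class (315 counted pairs from 253 reactions), the median shift of a reaction energy is 3.2 kcal/mol in size, the median change of a difference 0.4 kcal/mol; eight in ten differences change by 0.8 kcal/mol or less; of 240 pairs with a lower member in the gas phase, that member is still the lower in the conductor-like model of acetonitrile in 221, the other one in 1, and the call is too close in 18; this pair was itself counted.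

In the case of one more pair from this class, take the difference in the conductor-like model of acetonitrile to be its value in the gas phase: within 0.8 kcal/mol of that value eight times out of ten; the lower member stays the lower in 221 of 240 pairs that can be ranked; single reaction energies are shifted at least twice as much, 3.2 kcal/mol against 0.4 kcal/mol in the median; agreement between the two settings is counted; the accuracy of the continuum model is a separate matter.

Carried over unchanged, this pair's difference would be off by 0.5 kcal/mol, within the 0.8 kcal/mol allowed; the ranking is the same both times: the dimethoxymethyl member lies lower in the gas phase and in the conductor-like model of acetonitrile.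

How often such an estimate holds was counted on some computed cases of the class; for further cases it may hold less often.

On the same geometries the more reliable ωB97M-V/def2-TZVP gives gas-phase reaction energies of -38.1 kcal/mol for the 2-pyridyl member and -39.0 kcal/mol for the dimethoxymethyl member. By those values the two reaction energies are too close to rank. In acetonitrile, by the same solvent shifts as above, they become -34.6 kcal/mol for the 2-pyridyl member and -35.0 kcal/mol for the dimethoxymethyl member, so there the two reaction energies are too close to rank.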